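Look at the reactant with me, `[H]/N=[C:2](\[O:4]C)[CH:7]=[C:8](C)C`, and ask what sits on the reacting atoms. C2 is the carbon of the imine group, and it carries the methoxy oxygen O4. Next to C2 stands C7, which bears one hydrogen, and C7 is doubly bonded to C8, which carries two methyl groups. Now look at the product, `C[O:4][C:8](C)(C)[CH:7]=[C:2]=N`. The methoxy oxygen stands on C8, and C2 is doubly bonded both to nitrogen and to C7. What has to happen? C8-O4 forms and C2-O4 breaks. C8-C7 drops to a single bond, and C2-C7 rises to a double bond. At the transition state the reacting atoms C2, C7, C8 and O4 make a ring of four atoms.

What would you expect from the structures alone? A forecaster who saw no number reasoned as follows. The forecaster pictured the oxygen bridging the two ends of the three-carbon unit at a single saddle with no shoulder, so the path should run in one stage. The forecaster thought that a shift through a tight four-centre arrangement would be demanding. It reasoned that the transition state would become polarized, with negative charge on the oxygen and a cation-like carbon unit supported by the nitrogen lone pair at one end and by the two methyl groups at the other, and that this support would keep the cost within bounds. The forecaster argued that the nitrogen lone pair would push the oxygen out, so C2-O4 should change before C8-O4. The forecaster judged that the product would be the poorer structure in energy, so the transition state should be late.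

Now walk the path from the reactant end. Two conventions come before any number: energies are given in electronic energy at B3LYP-D3(BJ)/def2-SVP in the gas phase, unless something else is named, and a barrier is counted from the minimum at the reactant end of the path, and the bond orders are of Wiberg's kind, in the IAO basis. Where do the oxygen and its two carbons stand at the start of the stretch? In the calculation, 2% into the stretch of the path in which the bonds change, the electronic energy at B3LYP-D3(BJ)/def2-SVP in the gas phase stands at 41.5 kcal/mol above the minimum at the reactant end of the path; C8-O4 is 2.35 Å long (bond order 0.03), C2-O4 is 1.42 Å long (0.95). Keep your eye on the same two carbon-oxygen distances and move on to the top of the profile. There, 51% into that stretch the energy stands at 66.3 kcal/mol; C8-O4 is 1.91 Å long (bond order 0.46), C2-O4 is 1.79 Å long (0.48).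

How high is the top? The path's own level gives a barrier of 66.3 kcal/mol in electronic energy above the minimum at the reactant end of the path at B3LYP-D3(BJ)/def2-SVP in the gas phase. Single-point energies on the same geometries give a barrier of 67.7 kcal/mol in electronic energy above the minimum at the reactant end of the path at ωB97M-V/def2-TZVP//B3LYP-D3(BJ)/def2-SVP in the gas phase. On the height, then, the blind forecast of 45.0 kcal/mol for the barrier in electronic energy above the minimum at the reactant end of the path at B3LYP-D3(BJ)/def2-SVP in the gas phase came out 21.3 kcal/mol too low.

And the profile as a whole? The blind forecast that the path would run in one stage holds: the path runs in one stage. As to the place of the saddle point, the forecast that the transition state would be late does not hold: judged by how far the bond changes have come, the transition state is central. That leaves the sequence of the two carbon-oxygen bonds, where the forecast that C2-O4 would change before C8-O4 along the path stays open: the calculation does not settle it.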